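The forecaster saw the two drawn structures, the list of bonds that change, the level and the medium, and nothing that a calculation produces. The reactant is `N#C[C@H:5]([C:7]#[CH:2])[OH:9]`. In it the carbon C5 bears a hydrogen, a cyano group, the hydroxyl oxygen O9 and the ethynyl carbon C7, which is triply bonded to the terminal carbon C2. The product is `N#C[CH:5]=[C:7]=[CH:2][OH:9]`, a single molecule in which O9 sits on C2 and the three carbons C5, C7 and C2 are drawn with two cumulated double bonds. Read side by side, the drawings say that O9-C2 forms and O9-C5 breaks. C7-C2 drops to a double bond, and C5-C7 rises to a double bond. The four reacting atoms O9, C5, C7 and C2 make up a ring of four at the transition state.

The forecaster reasoned that the hydroxyl group would have to bridge C5 and C2 while C7 sat between them, bent toward the bonding of the product. It thought that such a shift of a group over three carbons, with four electrons involved, should be electronically disfavoured. It argued that no catalyst and no second molecule could relay the group, so that the barrier should stand above what pericyclic reactions usually ask. The forecaster assumed that the cyano group on C5 could take up some negative charge as the bond to oxygen lengthened, and that this would take something off the barrier. On the energy balance the forecaster judged that the product should lie close to the reactant, perhaps a little below it. From this, and from the symmetric look of a bridging oxygen, it concluded that the transition state would be central. The two carbon-oxygen bonds were expected to be stretched beyond a normal single bond and alike in length. The forecaster thought that the forming bond to C2 would be the somewhat longer of the two, because C2 should keep much of its alkyne character and because the bond at C5 should be supported by the neighbouring cyano group.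

The data set of Grambow, Pattanaik and Green gives the saddle point and the energies at B97-D3/def2-mSVP: electronic energies in the gas phase, each side as the set optimised it. Ours, at B3LYP-D3(BJ)/def2-SVP on the set's geometries, are the bond orders (Wiberg, IAO basis), the IAO charges and any energy named at that level. The set checked that the motion of the imaginary mode fits the bonds that change, and it reports no path followed down from the saddle point.

The geometry comes first. For the two bonds to oxygen the calculation gives 1.80 Å for O9-C2 and 1.80 Å for O9-C5 at the transition state. For reference, it gives an O9-C5 distance of 1.42 Å in the reactant and an O9-C2 distance of 1.37 Å in the product. The bond orders describe the same picture in another currency: the calculation gives an O9-C2 bond order of 0.55 at the transition state and an O9-C5 bond order of 0.58. In the carbon chain it gives a C7-C2 bond order of 2.14 and a C5-C7 bond order of 1.19. Expressed as shares of the change between the two sides, on average the two forming and breaking bonds stand at 45% of their change in bond order. The calculation also gives a synchronicity of 0.91 at the transition state. The saddle point has a single imaginary frequency of 516i cm-1.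

The charges speak to where electron density sits when the oxygen bridges. On oxygen the calculation gives -0.50 e on O9 in the reactant and -0.49 e on O9 at the transition state. On the carbon that bears the cyano group it gives 0.07 e on C5 in the reactant and 0.08 e on C5 at the transition state.

Then the energies. The calculation gives a 59.1 kcal/mol barrier above the reactant. For the balance between the two sides it gives a -13.7 kcal/mol reaction energy. At this level the calculation puts the product further below the reactant than was forecast. For the way back it gives a reverse barrier above the product that comes to 72.8 kcal/mol. A second value for the forward step is a 67.8 kcal/mol barrier above the reactant at B3LYP-D3(BJ)/def2-SVP//B97-D3/def2-mSVP.

What remains is the comparison, item by item. On the barrier: the blind forecast of 58.0 kcal/mol for the barrier came out 1.1 kcal/mol too low, which counts as a hit. On the position of the saddle point: the blind forecast that the transition state would be central holds: the saddle point is central. On the forming bond: the blind forecast of 1.98 Å for O9-C2 at the transition state came out 0.18 Å too long. On the breaking bond: the forecast of 1.90 Å for O9-C5 came out 0.10 Å too long, which counts as a hit.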